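`C/[CH:6]=[CH:1]/CO.Fc1c(F)c(F)c([C:10](=[O:4])[O:3][OH:9])c(F)c1F>>C[C@H:6]1[C@H:1](CO)[O:9]1.Fc1c(F)c(F)c([C:10]([OH:4])=[O:3])c(F)c1F`

`C/[CH:6]=[CH:1]/OC(F)(F)F.Fc1c(F)c(F)c([C:10](=[O:4])[O:3][OH:9])c(F)c1F>>C[C@@H:6]1[C@@H:1](OC(F)(F)F)[O:9]1.Fc1c(F)c(F)c([C:10]([OH:4])=[O:3])c(F)c1F`

As drawn, from left to right, either reaction is an epoxidation of an alkene by a peracid (the Prilezhaev reaction).

The hydroxymethyl member and the trifluoromethoxy member share one oxidant and one reacting core. The oxidant is a peracid: a benzene ring bearing five fluorine atoms and a peroxycarboxyl group, in which the carbon C10 holds the carbonyl oxygen O4 and the oxygen O3, O3 is joined to O9, and O9 carries the hydrogen H9. The other partner in each member is an alkene drawn trans, with the double bond C6-C1 and a methyl group on C6. In both reactions O9 passes from the peracid to the alkene: C6-O9 and C1-O9 form, O9-O3 and O9-H9 break, and H9-O4 forms. C6-C1 drops to a single bond, O3-C10 rises to a double bond, and C10-O4 drops to a single bond. The one change is the group on C1, an atom that gains a bond. In the hydroxymethyl member this group is a methylene carbon carrying a hydroxyl, joined to C1 through carbon. In the trifluoromethoxy member it is an oxygen carrying a carbon with three fluorine atoms, joined to C1 through oxygen. Each alkene becomes an epoxide, a three-membered ring of two carbons and one oxygen. The epoxide keeps the methyl group on C6 and the varied group on C1. The peracid becomes the corresponding carboxylic acid, which keeps the five fluorine atoms on its ring.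

Both members' barriers are counted from the separated molecules; gaps of 1.0 kcal/mol or less are left uncalled; each structure is the one optimised at B3LYP-D3(BJ)/def2-SVP, whatever the level of its energy; all barriers here are electronic energies in the gas phase.

At M06-2X/def2-TZVP the barrier is 17.7 kcal/mol for the hydroxymethyl member and 26.8 kcal/mol for the trifluoromethoxy member: the two lie 9.1 kcal/mol apart, and the hydroxymethyl member has the lower barrier.

At ωB97M-V/def2-TZVP one finds a barrier of 14.0 kcal/mol for the hydroxymethyl member and of 23.0 kcal/mol for the trifluoromethoxy member, a gap of 9.0 kcal/mol with the hydroxymethyl member as the lower.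

Going from M06-2X/def2-TZVP to ωB97M-V/def2-TZVP, the barrier of the hydroxymethyl member moves by -3.7 kcal/mol, that of the trifluoromethoxy member by -3.8 kcal/mol: the gap (the trifluoromethoxy member's barrier less the hydroxymethyl member's) goes from +9.1 kcal/mol to +9.0 kcal/mol and so moves by 0.1 kcal/mol.

Among 570 counted pairs that 412 reactions of the class form, a single barrier moves by a median of 4.1 kcal/mol, the gap of a pair by a median of 0.2 kcal/mol, signs left aside; eight of ten gaps stay within 0.5 kcal/mol; among the 443 pairs with a called gap at M06-2X/def2-TZVP the order is the same at ωB97M-V/def2-TZVP for 422, the other way round for none and too close to call for 21; this pair is among those counted.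

If a further pair of this class is in question, the estimate of the gap at ωB97M-V/def2-TZVP is the gap at M06-2X/def2-TZVP, to within 0.5 kcal/mol in eight cases of ten; the barriers themselves move at least twice as far: 4.1 kcal/mol in the median against 0.2 kcal/mol; how true either level is lies outside these numbers.

Worked on this pair: a move of 0.1 kcal/mol, within the allowance of 0.5 kcal/mol; the pair's order holds: the hydroxymethyl member has the lower barrier at M06-2X/def2-TZVP and at ωB97M-V/def2-TZVP.

How often such an estimate holds was counted on some computed cases of the class; for further cases it may hold less often.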